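Notes to self, cycloaddition of the ylide with the cyano alkene, read from the reactant end. Nothing has happened yet: two separate molecules. One is `C/[N+:3]([CH2-:6])=[CH:7]/C#N`, where N3 carries a formal positive charge and a methyl group, C6 is a methylene carbon with the formal negative charge, and C7 is drawn doubly bonded to N3 and bears a cyano group. The other is `N#CC[CH:8]=[CH2:9]`, a terminal alkene: C9 is the methylene end, C8 carries the cyanomethyl group.

The product is `C[N:3]1[CH2:6][C@@H:8](CC#N)[CH2:9][C@@H:7]1C#N`, a five-membered ring with one nitrogen. Reading around the ring gives N3, C6, C8, C9, C7 and back to N3. So two bonds form. C7-C9 is a new bond, and C6-C8 is a new bond as well. The alkene bond C9-C8 drops to a single bond. In the product both charges are gone, and N3 has single bonds only. The cyano group stays on C7 and the cyanomethyl group stays on C8. The transition state that was located has the endo shape.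

Questions to carry along the path. Where in the stretch of bond change does the transition state lie? Do the two new bonds change as one event or in separate stages? How far has each come at the top? How high is the top?

Conventions, so I do not have to look them up again: energies are given in electronic energy at B3LYP-D3(BJ)/def2-SVP in the gas phase, unless something else is named, and a barrier is counted from the complex of the two partners. Also, bond orders are Wiberg bond orders in the IAO basis.

Start of the stretch. The things to look at are the two carbon-carbon gaps between the partners and the energy: at 4% of the stretch of the path in which the bonds change the electronic energy at B3LYP-D3(BJ)/def2-SVP in the gas phase is 2.4 kcal/mol above the complex of the two partners, with C7-C9 at 2.80 Å (bond order 0.07), C6-C8 at 2.78 Å (0.07).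

Next thing to locate is the top. In the calculation the transition state lies at 40% of the stretch of the path in which the bonds change. On the character of that saddle point, judged by how far the bond changes have come, the transition state is early.

Now the two new bonds against each other. At the top, C6-C8 and C7-C9 are about equally far along at the transition state. For the midpoints of each bond, C6-C8 is half changed at 52% of the stretch of the path in which the bonds change, and C7-C9 is half changed at 57% of that stretch. On the question of stages, along the path the bonds change in one stage.

Height of the top. The path's own level yields a barrier in electronic energy above the complex of the two partners at B3LYP-D3(BJ)/def2-SVP in the gas phase that comes to 7.3 kcal/mol. A single point on the same geometry gives a barrier in electronic energy above the complex of the two partners at ωB97M-V/def2-TZVP//B3LYP-D3(BJ)/def2-SVP in the gas phase that comes to 9.3 kcal/mol.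

Last stop is the product end. Look at the same two distances again, now as ring bonds, and at where the energy stands relative to the complex: at 98% of the stretch of the path in which the bonds change the electronic energy at B3LYP-D3(BJ)/def2-SVP in the gas phase is 34.8 kcal/mol below the complex of the two partners, with C7-C9 at 1.75 Å (bond order 0.88), C6-C8 at 1.63 Å (0.94).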